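`CC(C)/[CH:7]=[S+:2]/[O-:8].CN(C)C(=O)[C:4]#[CH:1]`

Two bonds have to be made, C7-C4 and O8-C1. In the same step C7-S2 drops to a single bond, and C4-C1, drawn as a triple bond, becomes a double bond. Every atom of both partners stays in the product.

One partner is `CC(C)/[CH:7]=[S+:2]/[O-:8]`. Its three reacting heavy atoms run in a chain, C7, S2, O8. C7 is doubly bonded to S2 as drawn, S2 carries a formal positive charge, and O8, bonded to S2 alone, carries a formal negative charge. C7 bears one hydrogen and an isopropyl group, and that group stands trans to O8 across the carbon-sulfur double bond. The other partner is `CN(C)C(=O)[C:4]#[CH:1]`, a terminal alkyne. C1 is its hydrogen-bearing end, and C4 carries the dimethylamide group through the carbonyl carbon. The orientation drawn joins the carbon end of the sulfur-bearing partner to the substituted alkyne carbon and its oxygen end to the terminal alkyne carbon.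

The product is `CC(C)[C@H:7]1[S:2][O:8][CH:1]=[C:4]1C(=O)N(C)C`, a neutral five-membered ring whose atoms run C7, S2, O8, C1, C4. It holds one sulfur, one oxygen and three carbons, with the sulfur and the oxygen adjacent, and the formal charges of the drawn reactant are gone. C7 keeps its hydrogen and its isopropyl group and is a ring stereocentre, drawn in one configuration. C1 keeps its hydrogen, C4 keeps the dimethylamide group, and these two carbons are the double bond of the ring.

This reaction's class has a card, which rests on 49 reactions of our own computing; each is, as drawn, a 1,3-dipolar cycloaddition of a sulfine (a thiocarbonyl oxide) to an alkyne, and has a path that joins its two ends; all of them are computed here along the path that bonds the substituted carbon of the alkyne to the carbon end of the dipole, and vary in the group trans to the oxygen on the thiocarbonyl S-oxide's hydrogen-bearing carbon and in the group on the triple bond. Energies are electronic energies at ωB97M-V/def2-TZVP//B3LYP-D3(BJ)/def2-SVP in the gas phase; a barrier counts from the separated molecules. The card's median barrier is 16.8 kcal/mol, and eight of ten of its barriers lie between 14.8 kcal/mol and 23.4 kcal/mol. With each member left out in turn, the median of the others misses its barrier by 2.6 kcal/mol on the mean and comes within two kcal/mol for 53% of them. This reaction's own estimate, made without it, is 16.9 kcal/mol. The barrier from the calculation itself is 16.7 kcal/mol. That lies inside the span of the card's middle eight tenths. The estimate is 0.2 kcal/mol too high; this miss is smaller than the card's mean error, 2.6 kcal/mol. At the saddle point, C7-C4: between 2.29 Å and 2.43 Å in eight of ten of the card's reactions, 2.35 Å by the card's estimate, 2.35 Å in the calculation; O8-C1: between 1.92 Å and 2.09 Å in eight of ten of the card's reactions, 2.02 Å by the card's estimate, 1.99 Å in the calculation. The saddle point is early, judged by how far the bond changes have come.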